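Notes on the sulfine and the alkyne. The forecaster could see the drawn structures, the bonds that change, the level and the medium, and it saw no computed number of any kind: no length, no charge, no energy. The reaction as drawn is `C/[C:9](C1CC1)=[S+:2]\[O-:5].c1coc([C:7]#[CH:3])n1>>C[C@@:9]1(C2CC2)[S:2][O:5][CH:3]=[C:7]1c1ncco1`.

The step drawn here, read from left to right, is a 1,3-dipolar cycloaddition of a sulfine (a thiocarbonyl oxide) to an alkyne. Partner A is `C/[C:9](=[S+:2]\[O-:5])C1CC1`, which bears S2, O5 and C9, and partner B is `[CH:3]#[C:7]c1ncco1`, which bears C3 and C7.

Reading the drawing: S2 sits between C9 and O5, with a formal plus on sulfur and a formal minus on oxygen. C9 carries a methyl group and a cyclopropyl group. C7 and C3 are joined by a triple bond, C7 carries the oxazole ring, and C3 is the terminal carbon with its hydrogen. C9-C7 and O5-C3 form, and a ring of five atoms closes. C9-S2 drops to a single bond, and C7-C3 is drawn as a double bond in the product.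

The forecaster reasoned that bringing the two substituted carbons together would be costly, so the carbon-carbon bond should be the longer of the two forming bonds. The forecaster thought the small oxygen end and the terminal carbon would pose less of an obstacle, so the oxygen-carbon bond should be further along. It guessed a distance for each of the two. For the barrier, the forecaster thought the linear alkyne would have to bend, and it reasoned that the loss of delocalisation in the sulfine would cost energy as well. The forecaster expected the oxazole ring to lower the barrier somewhat, while the quaternary carbon being formed should push the other way. The forecaster pictured both bonds partly formed at the transition state and neither close to its final length; it concluded that the transition state would be central.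

Now the calculation. Start with the saddle point: it has a single imaginary frequency of 478i cm-1, and the path has a single stage. Of the stretching of the two forming bonds in the imaginary mode, O5-C3 makes up 79%.

The optimised structure has C9-C7 measuring 2.59 Å at the transition state. The forecast of 2.35 Å for C9-C7 was 0.24 Å too short. On the oxygen side, the calculation has O5-C3 measuring 1.82 Å. The forecast of 2.05 Å for O5-C3 was 0.23 Å too long. The ring then closes with C9-C7 measuring 1.53 Å at the product end of the path and O5-C3 measuring 1.34 Å.

By bond order is meant the Wiberg bond order in the IAO basis, by charge the IAO charge, at B3LYP-D3(BJ)/def2-SVP. With that settled, how far have the two forming bonds come? The saddle point carries a C9-C7 bond order of 0.19 at the transition state and an O5-C3 bond order of 0.48. The other three bonds of the ring stand at a C9-S2 bond order of 1.33, a C7-C3 bond order of 2.34 and an S2-O5 bond order of 1.05. In terms of progress, C9-C7 stands at 20% of its change in bond order, and O5-C3 stands at 42% of its change in bond order. On average the two forming bonds stand at 31% of their change in bond order, with a synchronicity of 0.64 at the transition state. As for the look of the saddle point, the blind forecast that the transition state would be central does not hold: this is an early transition state.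

Next, the charges. Partner A has given up 0.13 e of charge at the transition state, and partner B has taken up 0.13 e of charge at the transition state. The oxygen end has a charge of -0.81 e on O5 at the reactant end of the path, then a charge of -0.63 e on O5 at the transition state. Its new neighbour has a charge of -0.14 e on C3 at the reactant end of the path, then a charge of -0.05 e on C3 at the transition state.

That leaves the energies. Unless something else is named, an energy here is an electronic energy at ωB97M-V/def2-TZVP on geometries from B3LYP-D3(BJ)/def2-SVP in the gas phase, and a barrier is counted from the separated molecules. The step as a whole comes with a reaction energy in electronic energy between the separate, relaxed molecules of the two sides at ωB97M-V/def2-TZVP//B3LYP-D3(BJ)/def2-SVP in the gas phase that comes to -55.7 kcal/mol. On the cost of reshaping the partners, the electronic distortion energy of partner A at B3LYP-D3(BJ)/def2-SVP in the gas phase, 12.4 kcal/mol, is larger than that of partner B, 10.1 kcal/mol. Against that cost stands an electronic interaction energy of -14.9 kcal/mol between the two distorted partners at the transition state at B3LYP-D3(BJ)/def2-SVP in the gas phase. The climb appears first as a barrier in electronic energy above the separated molecules at B3LYP-D3(BJ)/def2-SVP in the gas phase that comes to 7.7 kcal/mol. Last comes a barrier in electronic energy above the separated molecules at ωB97M-V/def2-TZVP//B3LYP-D3(BJ)/def2-SVP in the gas phase that comes to 19.5 kcal/mol. The blind forecast of 22.0 kcal/mol for the barrier in electronic energy above the separated molecules at ωB97M-V/def2-TZVP//B3LYP-D3(BJ)/def2-SVP in the gas phase was 2.5 kcal/mol too high.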